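`CC(=O)OC[C:2]1=[C:1](C(F)(F)F)[C@H:7]2CC[C@@H:6]1[C:9]2=[O:3]>>CC(=O)OC[C:2]1=[CH:6]CC[CH:7]=[C:1]1C(F)(F)F.[C-:9]#[O+:3]`

`CC(=O)N(C)[C:2]1=[C:1](C(F)(F)F)[C@@H:7]2CC[C@H:6]1[C:9]2=[O:3]>>CC(=O)N(C)[C:2]1=[CH:6]CC[CH:7]=[C:1]1C(F)(F)F.[C-:9]#[O+:3]`

Taken from left to right as drawn, the one reaction is a cheletropic loss of carbon monoxide from a cyclic ketone to a diene and so is the other.

The acetoxymethyl member and the acetyl(methyl)amino member start from the same skeleton: a ring of six carbons with one ring double bond, bridged across by a single ketone carbon. That bicyclic ketone is all that stands on the left-hand side of each reaction. C9 is the ketone carbon, double-bonded to O3 and joined to the bridgehead carbons C6 and C7; C1 and C2 carry the ring double bond. The right-hand side of each reaction holds two molecules: carbon monoxide, made up of C9 and O3, and a six-membered ring with two double bonds linked through C1-C2.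

C7-C9 and C6-C9 are gone on the right-hand side, and no two atoms that stood apart on the left are newly joined. C7-C1 and C2-C6 rise to double bonds, and C1-C2 drops to a single bond. C9-O3, a double bond in the ketone, is a triple bond in carbon monoxide.

The one group that is changed stands on C2. The acetoxymethyl member has its acetoxymethyl group joined there through a methylene carbon, and the acetyl(methyl)amino member has its acetyl(methyl)amino group joined there through nitrogen. On both sides of each reaction the group therefore sits on an atom whose bonds change, and that atom is next to C6.

What is compared throughout is the electronic reaction energy at B3LYP-D3(BJ)/def2-SVP; in the solvent model no structure is relaxed again: reactants and products stand as optimised in the gas phase; reaction energies are ranked with their signs, the more negative being the lower, and not ranked at 1.0 kcal/mol or less apart; either member's reaction energy is a difference between the separate, relaxed molecules of the two sides: right-hand side less left-hand side. The acetoxymethyl member's reaction energy in the gas phase amounts to 12.3 kcal/mol, the acetyl(methyl)amino member's to 14.6 kcal/mol: the acetoxymethyl member is lower in reaction energy by 2.3 kcal/mol. In a conductor-like polarizable continuum model of toluene, 12.8 kcal/mol is computed as the reaction energy of the acetoxymethyl member, 14.5 kcal/mol as that of the acetyl(methyl)amino member; the two differ by 1.7 kcal/mol, with the acetoxymethyl member the lower. Subtracting the acetoxymethyl member's reaction energy from the acetyl(methyl)amino member's gives the energy of a formal exchange: the acetyl(methyl)amino member's reaction forwards, the acetoxymethyl member's backwards. The acetoxymethyl member's reaction energy shifts by +0.5 kcal/mol between the gas phase and the conductor-like model of toluene; the acetyl(methyl)amino member's shifts by -0.1 kcal/mol: the difference goes from +2.3 kcal/mol to +1.7 kcal/mol, a change of 0.6 kcal/mol. In this class, where 320 pairs of 264 reactions are counted, a reaction energy shifts by 1.3 kcal/mol in the median, a difference by 0.2 kcal/mol (sizes only); eight in ten differences change by 0.4 kcal/mol at most; for the 192 pairs that can be ranked in the gas phase, the ranking in the conductor-like model of toluene is the same in 178, reversed in none and too close to call in 14; that count includes this pair. Looking ahead to the next pair of this class, carry the difference in the gas phase over unchanged; eight times out of ten the difference in the conductor-like model of toluene lies within 0.4 kcal/mol of that; the lower member stays the lower in 178 of 192 pairs that can be ranked; for a single reaction energy the median shift is 1.3 kcal/mol, two times the difference's 0.2 kcal/mol or more; what is measured is the change of medium, not the error of the continuum model. Carried over unchanged, this pair's difference would be off by 0.6 kcal/mol, outside the 0.4 kcal/mol allowed; the ranking is the same both times: the acetoxymethyl member lies lower in the gas phase and in the conductor-like model of toluene.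

How often such an estimate holds was counted on some computed cases of the class; for further cases it may hold less often.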